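`CC(C)[C:7]#[N+:4][O-:5].C[C:8](C=O)=[CH2:9]>>CC(C)[C:7]1=[N:4][O:5][C@:8](C)(C=O)[CH2:9]1`

`CC(C)[C:7]#[N+:4][O-:5].C[C:8](F)=[CH2:9]>>CC(C)[C:7]1=[N:4][O:5][C@@:8](C)(F)[CH2:9]1`

Taken from left to right as drawn, the one reaction is a 1,3-dipolar cycloaddition of a nitrile oxide to an alkene and so is the other.

One group is exchanged between the two reactions: the formyl member carries a formyl group on C8, and the fluoro member carries a fluorine atom there. On the left-hand side of each reaction stand two molecules. One is the nitrile oxide, the same in both members, with an isopropyl group on C7, a triple bond C7-N4, a positive formal charge on N4 and a negative one on O5. The other is an alkene with a double bond C9-C8, in which C9 is a methylene end and C8 bears a methyl group and the exchanged group. On the right-hand side of each reaction stands one molecule, with a five-membered ring of C7, N4, O5, C8 and C9. In both members, C7-C9 forms and O5-C8 forms. C7-N4 drops to a double bond, C9-C8 drops to a single bond, and the formal charges on N4 and O5 are gone. The exchanged group stands on C8 on each side, an atom whose bonds change: on the alkene carbon at left, and on the ring carbon bonded to O5 and C9 at right. The fluorine atom is bonded directly to C8, as is the carbon of the formyl group, which in turn bears the carbonyl oxygen.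

Reactants and products keep the structures optimised at B3LYP-D3(BJ)/def2-SVP, at whichever level their energy is computed; right-hand side less left-hand side, taken between the separate, relaxed molecules of the two sides: that is either member's reaction energy; a difference of 1.0 kcal/mol or less is too close to call; above that, the lower reaction energy is the more negative or less positive one; what is compared throughout is the electronic reaction energy in the gas phase.

The formyl member has a reaction energy of -40.0 kcal/mol at B3LYP-D3(BJ)/def2-SVP, the fluoro member one of -50.4 kcal/mol; the difference comes to 10.4 kcal/mol, and the lower value belongs to the fluoro member.

At ωB97M-V/def2-TZVP, -47.0 kcal/mol is computed as the reaction energy of the formyl member, -57.0 kcal/mol as that of the fluoro member: the fluoro member is lower in reaction energy by 10.0 kcal/mol.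

On paper, the fluoro member's reaction forwards and the formyl member's backwards add up to an exchange, whose energy is the fluoro member's reaction energy less the formyl member's.

On going from B3LYP-D3(BJ)/def2-SVP to ωB97M-V/def2-TZVP the reaction energy of the formyl member shifts by -7.0 kcal/mol, the one of the fluoro member by -6.6 kcal/mol; with its sign, the difference is -10.4 kcal/mol before and -10.0 kcal/mol after the change, 0.4 kcal/mol apart.

From 961 reactions of this class 865 pairs were formed and counted: the median sizes are 7.1 kcal/mol for the shift of a reaction energy and 0.5 kcal/mol for the change of a difference; in eight pairs out of ten the change stays at 1.1 kcal/mol or less; a lower member can be named at B3LYP-D3(BJ)/def2-SVP in 624 pairs: at ωB97M-V/def2-TZVP the same member is lower in 542, the other in none, and the call is too close in 82; this pair was itself counted.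

On a further pair from this class, no correction is applied: the difference at B3LYP-D3(BJ)/def2-SVP is taken over at ωB97M-V/def2-TZVP, and eight times out of ten that misses by 1.1 kcal/mol or less; of the 624 ranked pairs the ranking survives in 542; single reaction energies are shifted at least twice as much, 7.1 kcal/mol against 0.5 kcal/mol in the median; the accuracy of either level is not what these counts test.

For this pair the rule is off by 0.4 kcal/mol, a miss within the 1.1 kcal/mol that covers eight pairs in ten; at B3LYP-D3(BJ)/def2-SVP as at ωB97M-V/def2-TZVP, the lower reaction energy belongs to the fluoro member.

How often such an estimate holds was counted on some computed cases of the class; for further cases it may hold less often.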